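Today's structure: `FC(F)(F)Cc1cnc2c(Cl)c(-c3ccc4c(cc[n:4]4[C@H:8]4[CH2:3][CH2:5][C@H:6]([OH:2])[CH2:1][CH2:7]4)c3)ccn12`

The origin of both geometries and energies is the neural network potential OrbMol v2.

I start at the far end, at the trifluoroethyl tail. It hangs on the imidazole half of a fused imidazopyridine, on the carbon bonded to the bridgehead nitrogen. The pyridine half carries a chlorine on the carbon beside the ring fusion, and the next carbon along holds the single bond out to the benzene half of an indole. Walking through the indole, I reach its nitrogen, N4, and there the aromatic stretch ends. N4 is bonded to C8 of a saturated carbocycle. Going round, the ring reads C8, C3, C5, C6, C1, C7 and back to C8. C6 holds the hydroxyl oxygen O2 and lies across the ring from C8, and the remaining ring atoms are methylene carbons.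

No bond forms or breaks: this is a cyclohexane ring passing out of its chair.

The moving part is C6-C5-C3-C8-C7-C1, the whole ring, with the indole and the hydroxyl riding on it.

My questions from the drawing: where do O2 and N4 stand at the start? What shape does the ring reach at the end? How much does its pucker change along the way? What does the climb cost, and how much of that cost remains at the end?

In the chair, O2 on C6 is equatorial and N4 on C8 is equatorial. From the chair the ring goes over to a twist-boat. The total pucker of the ring goes from 0.58 Å in the chair to 0.60 Å at the top and to 0.79 Å in the twist-boat.

The potential imitates ωB97M-V with def2-TZVPD.

Now for the energies along this one step.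

Gas-phase electronic energy is meant, measured from the starting minimum, unless said otherwise.

Between the two shapes, the ring crosses a saddle point 11.7 kcal/mol above the start in electronic energy, and the same step carries a free energy barrier of 11.6 kcal/mol at 298 K (low modes after Grimme).

A single initial conformer lies behind the barrier.

The end lies 6.6 kcal/mol above the start in electronic energy. The free energy of the step at 298 K comes to 6.6 kcal/mol. The twist-boat sits behind a barrier of 5.1 kcal/mol in electronic energy for the way back.

The inverted chair lies beyond this step and was left out.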